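Before I look at any computed figure, I look at what hangs on the atoms that will react. In `C/[N:1]=[N+:6](\C)[N-:9]C1CC1` there is a chain of three nitrogens: N1 carries a methyl group, the middle nitrogen N6 carries a second methyl group, and N9 at the far end carries a cyclopropyl group. As drawn, N1 and N6 share a double bond, N6 bears the formal plus charge and N9 the formal minus charge. The other molecule is cyclopropene, `C1[CH:3]=[CH:5]1`. Its alkene carbons C3 and C5 each carry one hydrogen, and a methylene group bonded to both completes the three-membered ring.

Now the reaction as drawn: `C/[N:1]=[N+:6](\C)[N-:9]C1CC1.C1[CH:3]=[CH:5]1>>C[N:1]1[N:6](C)[N:9](C2CC2)[C@H:5]2C[C@@H:3]12`. N1-C3 forms and N9-C5 forms in the same step. N1-N6 drops to a single bond, and so does C3-C5. The product, `C[N:1]1[C@@H:3]2C[C@@H:5]2[N:9](C2CC2)[N:6]1C`, has a five-membered ring of N1, N6, N9, C5 and C3, fused along C3-C5 to the three-membered ring that still holds the methylene group.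

From here there is a fork, though the bonds on the two branches are identical. Both paths make N1-C3 and N9-C5, and both end at that product. What separates them is a name: on the exo path the methylene group points away from N6, and on the endo path it points to the side of N6. At the transition state of either path the reacting atoms form a ring of five atoms.

The forecaster pictured the methylene hydrogens of the endo approach lying close to the nitrogen lone pairs. It reasoned that such a contact would be attractive. The forecaster judged that the cyclopropyl group on N9 would weaken this advantage slightly and would leave it standing. The forecaster expected that the endo path would have the lower barrier. The level is ωB97M-V/def2-TZVP//B3LYP-D3(BJ)/def2-SVP in the gas phase and the energies are given in electronic energy, unless something else is named; a barrier is counted from the separated molecules. On the barriers, the blind forecast that the endo path would have the lower barrier does not hold: the barrier in electronic energy above the separated molecules at ωB97M-V/def2-TZVP//B3LYP-D3(BJ)/def2-SVP in the gas phase on the exo path, 10.0 kcal/mol, and that on the endo path, 10.0 kcal/mol, are about the same.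

What do the two saddle points look like? By bond order is meant the Wiberg bond order in the IAO basis, by charge the IAO charge, at B3LYP-D3(BJ)/def2-SVP. The exo structure shows lengths of 2.16 Å for N1-C3 and 2.36 Å for N9-C5 at the exo transition state. The endo structure shows lengths of 2.12 Å for N1-C3 and 2.27 Å for N9-C5 at the endo transition state.

Next comes the gap between the two barriers. The barrier in electronic energy above the separated molecules at ωB97M-V/def2-TZVP//B3LYP-D3(BJ)/def2-SVP in the gas phase of the endo path and that of the exo path lie 0.0 kcal/mol apart, which counts as about the same. On that figure, the exo path and the endo path lie too close to name a winner.

Then what sets the two structures apart. Taking the new bonds one at a time, N1-C3 at the exo transition state, 2.16 Å, is longer than that bond at the endo transition state, 2.12 Å. On the other new bond, N9-C5 at the exo transition state, 2.36 Å, is longer than that bond at the endo transition state, 2.27 Å. Looking inside each structure, N1-C3 at the exo transition state, 2.16 Å, is shorter than N9-C5, 2.36 Å, and N9-C5 at the endo transition state, 2.27 Å, is longer than N1-C3, 2.12 Å. As for where the saddle points stand on their paths, the transition state is early in both paths. Turning to the atoms that react, the two paths are about the same in the charge on N1, the charge on N9, the charge on C3 and the charge on C5, all at the transition state. At the product end, the reaction energy in electronic energy between the separate, relaxed molecules of the two sides at ωB97M-V/def2-TZVP//B3LYP-D3(BJ)/def2-SVP in the gas phase on the exo path, -59.4 kcal/mol, and that on the endo path, -59.4 kcal/mol, are about the same. A second pair of barriers belongs in the account as well, and the barrier in electronic energy above the separated molecules at B3LYP-D3(BJ)/def2-SVP in the gas phase on the exo path, 5.2 kcal/mol, and that on the endo path, 5.6 kcal/mol, are about the same.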